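The forecaster thought first that the pairing of ends in this ring closure is the unfavourable one. The reactants are `N[CH:5]=[CH2:2]` and `C=C[N:3]=[C:8]=O`, and the product is the four-membered lactam `C=C[N:3]1[C:8](=O)[CH:5](N)[CH2:2]1`. Reading the drawn structures: C5-C8 forms and C2-N3 forms, so the reacting atoms close a ring of four. C5-C2 drops to a single bond, and N3-C8 drops to a single bond as well. The carbonyl oxygen stays on C8, the amino group stays on C5, and the vinyl group stays on N3.

Now the reasoning behind the guesses. The forecaster reasoned that the amino group on C5 pushes electron density toward C2, so that C2 would be the carbon to seek C8. The forecaster held that C2 has to bond to N3 all the same, a site it thought to be no electrophile. In the forecaster's view C5 would be the weaker nucleophilic end, and the amino group would give no help to the bond next to it. The forecaster expected C8 to be the one strongly electrophilic atom, so C5-C8 should be the tighter contact at the saddle point. C2-N3 was expected to be still long there, and the forecaster argued that the vinyl group on N3 would take up some of the nitrogen lone pair and hold that bond back. For the height, the forecaster expected the mismatch, the small ring and the bending of the isocyanate to add to the cost. For the position, the forecaster reasoned that one bond grown in and one only beginning would average out to a central transition state.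

On to what the calculation gives, geometry to begin with. The saddle point shows lengths of 1.71 Å for C5-C8 and 2.27 Å for C2-N3 at the transition state. A note to self on definitions: by bond order is meant the Wiberg bond order in the IAO basis, by charge the IAO charge, at B3LYP-D3(BJ)/def2-SVP on the data set's geometries. On how far each new bond has come: C5-C8 stands at 71% of its change in bond order at the transition state, and C2-N3 stands at 29% of its change in bond order. For the pair, the two forming bonds have made 50% of their change in bond order on average. For the other two ring bonds the calculation gives C5-C2 with a bond order of 1.20 and N3-C8 with a bond order of 1.33. The calculation also gives a synchronicity of 0.58 at the transition state.

Energies next, and the convention needs writing down: unless something else is named, an energy here is an electronic energy at B3LYP-D3/TZVP in the gas phase, and a barrier is counted from the separate reactants, each as the data set optimised it on its own. The energies are the RGD1 data set's own, at B3LYP-D3/TZVP; the set assigned the saddle point to this reaction with a trained classifier and reports no path followed from it at a DFT level; bond orders and charges are ours, at B3LYP-D3(BJ)/def2-SVP on the data set's geometries. For the climb the calculation gives a 43.9 kcal/mol barrier in electronic energy at B3LYP-D3/TZVP in the gas phase (above the separate reactants, each as the data set optimised it on its own). For the balance of the two sides it gives a reaction energy of -7.3 kcal/mol in electronic energy at B3LYP-D3/TZVP in the gas phase (between the molecules of the two sides, each as the data set optimised it on its own). The way back from the lactam has a reverse barrier of 51.2 kcal/mol in electronic energy at B3LYP-D3/TZVP in the gas phase (above the product as the data set optimised it on its own).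

Then the verdicts, guess by guess. On the carbon-carbon distance: the blind forecast of 1.90 Å for C5-C8 at the transition state came out 0.19 Å too long. On the carbon-nitrogen distance: the forecast of 2.25 Å for C2-N3 came out 0.02 Å too short, which counts as a hit. On where the saddle point sits: the blind forecast that the transition state would be central holds: the saddle point is central. On the height: the blind forecast of 30.0 kcal/mol for the barrier in electronic energy at B3LYP-D3/TZVP in the gas phase (above the separate reactants, each as the data set optimised it on its own) came out 13.9 kcal/mol too low.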